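Which groups sit on or next to the reacting atoms of `COc1cccc(/[CH:6]=[CH:4]\[CH2:3][O:1][C:5](C(F)(F)F)=[NH:2])c1>>COc1cccc([C@H:6]([CH:4]=[CH2:3])[NH:2][C:5](C(F)(F)F)=[O:1])c1`? In the reactant, C6 is an alkene carbon that bears a hydrogen and a phenyl ring, and that ring carries a methoxy group meta to C6. Its double-bond partner C4 bears a hydrogen and the methylene carbon C3, and the ring and C3 stand cis across C4-C6. C3 carries O1, and O1 joins C5, a carbon that bears the trifluoromethyl group and a double bond to N2. N2 carries one hydrogen.

The step drawn here, read from left to right, is a [3,3]-sigmatropic rearrangement of an allylic imidate to an amide (the Overman type).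

Which bonds change, and between which atoms? N2-C6 forms, a new bond from the nitrogen to the ring-bearing carbon. O1-C3 breaks. C5-O1 rises to a double bond and N2-C5 drops to a single bond. C3-C4 rises to a double bond and C4-C6 drops to a single bond.

What is new in the product? C6 is a stereocentre, drawn with one configuration, and it bears the phenyl ring, N2 and a vinyl group made up of C4 and C3. N2 stands between C6 and C5 and keeps its hydrogen, and O1 is the carbonyl oxygen of a trifluoroacetamide.

Electronic energies in the gas phase, barriers from the reactant at its lowest located minimum; both levels on geometries from B3LYP-D3(BJ)/def2-SVP.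

Between M06-2X/def2-TZVP and ωB97M-V/def2-TZVP this step's barrier moves by -2.5 kcal/mol: from 39.6 kcal/mol to 37.1 kcal/mol.

Its class, 211 steps computed alike, has a median of -2.1 kcal/mol for that change, with eight of ten from -3.0 kcal/mol to -1.3 kcal/mol: this step lies inside that span.

For a next step computed alike expect the barrier at ωB97M-V/def2-TZVP within 0.9 kcal/mol of its barrier at M06-2X/def2-TZVP plus the class's median: the sum lay that near in eight of ten or more of the steps counted.

This step's own barriers, 39.6 kcal/mol at M06-2X/def2-TZVP and 37.1 kcal/mol at ωB97M-V/def2-TZVP, differ by 2.5 kcal/mol; once the median is added the distance is 0.4 kcal/mol (the sum: 37.5 kcal/mol): within the allowance.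

This step is itself among the 211 steps counted.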